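Student: How far along its path does the saddle point of this step lie, and does the step go with the others of its class?

Tutor: Begin with the groups on the drawing, which is this: `CCS[C@H]1C[C@@H:6]2[CH:1]=[C:5](C(=O)OC)[C@H:2]1[O:9][C:8]2=O>>CCS[C@H]1C[CH:6]=[CH:1][C:5](C(=O)OC)=[CH:2]1.O=[C:8]=[O:9]`. C5 carries the methyl ester group and has no hydrogen, and its double bond runs to C1, which bears one hydrogen. C2 stands beside C5 and bears one hydrogen and the ring oxygen O9. The other neighbour of C2 is the ring carbon that holds the ethylthio group, with the sulfur directly on that carbon. C6 bears one hydrogen and the carbonyl carbon C8, and its third carbon neighbour, besides C1 and C8, is a ring methylene group. C8 holds a carbonyl oxygen and is bonded to O9, so C8 and O9 make up a lactone bridge between C2 and C6. Three bridges of two atoms each join C2 to C6: C1 with C5, the sulfur-bearing carbon with the methylene carbon, and O9 with C8.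

The step drawn here, read from left to right, is a retro-Diels-Alder loss of carbon dioxide from the bicyclic adduct of a 2-pyrone and an alkene.

Now follow the bonds on the drawing. Two bonds break: C6-C8 and C2-O9. Both of them tie the lactone bridge to the rest of the molecule, so C8 leaves with O9 and the carbonyl oxygen as `O=[C:8]=[O:9]`. In that small molecule, O9-C8 rises to a double bond. In the ring left behind, C1-C5 drops to a single bond. C6-C1 rises to a double bond, and C5-C2 rises to a double bond as well. What remains is the cyclohexadiene `CCS[C@@H]1[CH:2]=[C:5](C(=O)OC)[CH:1]=[CH:6]C1`. Its ring consists of the same six carbon atoms that formed the carbocycle of the reactant. The methyl ester group stays on C5, the ethylthio group stays on the carbon beside C2, and the methylene group stays beside C6. Every hydrogen stays on its carbon.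

Energies are electronic, at B3LYP-D3(BJ)/def2-SVP in the gas phase, counted from the minimum at the reactant end of the path; how far a bond has come means the share made of its change in Wiberg bond order between the path's two ends. The step has a barrier of 31.9 kcal/mol and a reaction energy of -11.8 kcal/mol. The saddle point in numbers: C6-C8 1.83 Å (bond order 0.55) and C2-O9 2.13 Å (bond order 0.29). 55%: so far, on the mean, the two breaking bonds have come at the saddle point; over 246 steps of the class, computed alike, the median is 54%, and the middle eight tenths run from 53% to 55%: this step lies at the upper edge of that span, within a point of its end. Halved at the median of their reaction energies, -9.5 kcal/mol, these steps show a median of 54% at the saddle points of the more downhill half and of 54% in the other half: within a point of each other: in this class the two halves do not part; this step is of the more downhill half. Its class beside two others computed alike, in the order of their median reaction energies; each gives that median and the median of how far the bonds have come at the saddle points: 54 steps of the kind a [2+2] cycloaddition of a ketene with an alkyne to a cyclobutenone: -40.7 kcal/mol, 36%; this step's own class, 246 steps: -9.5 kcal/mol, 54%; 422 steps of the kind a Diels-Alder reaction of an azine with an alkene: -5.7 kcal/mol, 42%. Over the steps of this step's class the bond in C6-C8's place is the further along at the saddle point in 0 of every 100, the one in C2-O9's place in 100; in 0 the two are level or no call can be made; in this step C2-O9 is the further along. On a next step of this step's class allow for one point to either side of the class's median: eight of ten or more of its steps lie within that. B3LYP-D3(BJ)/def2-SVP puts this step's barrier too low: on the same geometries ωB97M-V/def2-TZVP gives 38.9 kcal/mol. At ωB97M-V/def2-TZVP the median reaction energy for this step's class would be about -6 kcal/mol in place of -9.5 kcal/mol. At ωB97M-V/def2-TZVP the median reaction energy for the Diels-Alder reaction of an azine with an alkene would be about -12 kcal/mol in place of -5.7 kcal/mol.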